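I start with what is drawn. The diene is `Br[C:5]([CH:2]=[CH2:9])=[CH2:8]`. Bromine sits on C5, an inner carbon of the four-carbon chain. C9 and C8 are the two unsubstituted methylene ends. The partner is `COC(=O)[C:1](Cl)=[CH2:3]`. C1 carries both the chlorine and the methyl ester group. C3 is a plain methylene end.

Now the bonds. C9-C1 forms. C8-C3 forms. That joins both ends of the diene to both alkene carbons, so a ring closes. C2-C5 rises to a double bond. C9-C2 drops to a single bond. C5-C8 drops to a single bond. C1-C3 drops to a single bond. The product is `COC(=O)[C@]1(Cl)CC=C(Br)CC1`, a cyclohexene with bromine on its double bond. At the saddle point the reacting atoms form a ring of six atoms, endo, with the diene s-cis.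

How high is the barrier? And which number do I mean when I say that? I fix a convention and commit to it: what follows is electronic energy at ωB97M-V/def2-TZVP on geometries from B3LYP-D3(BJ)/def2-SVP in the gas phase wherever nothing else is named, with each barrier counted from the separated molecules.

The bare value comes out of the calculation as a barrier of 16.8 kcal/mol in electronic energy above the separated molecules at ωB97M-V/def2-TZVP//B3LYP-D3(BJ)/def2-SVP in the gas phase.

I move on. What do the vibrations at rest change? Here going from electronic energy to electronic energy with zero-point energy at B3LYP-D3(BJ)/def2-SVP in the gas phase raises the barrier, counted from the separated molecules, by 1.5 kcal/mol. On the same saddle point that leaves a barrier of 18.2 kcal/mol in electronic energy with zero-point energy above the separated molecules at ωB97M-V/def2-TZVP//B3LYP-D3(BJ)/def2-SVP in the gas phase.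

Next, enthalpy. The enthalpy of activation is the enthalpy of the saddle point minus that of the starting molecules, thermal terms included. I get a barrier of 17.8 kcal/mol in enthalpy above the separated molecules at ωB97M-V/def2-TZVP//B3LYP-D3(BJ)/def2-SVP in the gas phase.

I go one kind further. The result is a barrier of 31.5 kcal/mol in free energy (harmonic, 1 atm) above the separated molecules at ωB97M-V/def2-TZVP//B3LYP-D3(BJ)/def2-SVP in the gas phase. Seen from the bare value, going from electronic energy to free energy (harmonic, 1 atm) at B3LYP-D3(BJ)/def2-SVP in the gas phase raises the barrier, counted from the separated molecules, by 14.7 kcal/mol.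

What if the low modes are treated after Grimme? Then the same saddle point shows a barrier of 32.2 kcal/mol in free energy (low modes after Grimme, 1 atm) above the separated molecules at ωB97M-V/def2-TZVP//B3LYP-D3(BJ)/def2-SVP in the gas phase.

One thing remains, the standard state. With the Grimme treatment kept, I find a barrier of 30.3 kcal/mol in free energy (low modes after Grimme, 1 M) above the separated molecules at ωB97M-V/def2-TZVP//B3LYP-D3(BJ)/def2-SVP in the gas phase. With the harmonic treatment, the optimised structure carries a barrier of 29.6 kcal/mol in free energy (harmonic, 1 M) above the separated molecules at ωB97M-V/def2-TZVP//B3LYP-D3(BJ)/def2-SVP in the gas phase.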